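In `C[C:6](=[O:7])[N-:4][N+:3]#[C:9]C(F)(F)F>>C[c:6]1[o:7][c:9](C(F)(F)F)[n:3][n:4]1` exactly one new sigma bond has to be made, C9-O7, and no bond has to be broken outright. The reactant is an open chain, an acylated nitrile imine. The methyl group stands on the carbonyl carbon C6, which carries O7 by a double bond and is joined to N4 by a single bond. N4 is joined to N3, and N3 is tied to C9 by a triple bond. C9 bears the trifluoromethyl group. As drawn, N3 carries a formal positive charge and N4 a formal negative charge, and O7 and C9 are the two ends of a chain of five atoms: O7, C6, N4, N3, C9. Joining these ends closes a ring. The product is a ring of five atoms, an oxadiazole, with O7 between C6 and C9 and with N3 and N4 bonded to each other. The methyl group stays on C6 and the trifluoromethyl group stays on C9, and no bond to either group changes. Everything else in the step is a reshuffling of bond orders along the chain. C6-O7 drops to a single bond. N4-C6 rises to a double bond. C9-N3 drops from a triple to a double bond. N3-N4 is drawn as a single bond on both sides of the arrow. The product is neutral at every atom as drawn. Curved arrows keep the electron count: the negative charge on N4 feeds the new double bond to C6, the pi pair of C6-O7 moves onto O7, a pair on O7 goes to C9, and a pi pair of C9-N3 moves onto N3 and cancels its positive charge. No hydrogen atom moves. One molecule goes in and one comes out, so the step is an intramolecular ring closure, and the question is what this closure costs.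

Energies are electronic, at B3LYP-D3(BJ)/def2-SVP; the barrier is counted from the minimum at the reactant end of the path; each number in a solvent rests on single points at the gas-phase geometries and is set against the gas phase; 0.5 kcal/mol or less counts as about the same. The calculation finds for this ring closure a barrier of 8.4 kcal/mol in the gas phase. Acetonitrile raises the barrier by 0.6 kcal/mol in the conductor-like model and raises it by 0.8 kcal/mol in SMD. Toluene raises the barrier by 0.3 kcal/mol in the conductor-like model and raises it by 0.9 kcal/mol in SMD: the first counts as about the same as in the gas phase. Between the two solvents in the conductor-like model the barrier differs by 0.3 kcal/mol, which counts as about the same. Charges are IAO charges. The labelled atoms are, as drawn, C6, O7, N3, N4 and C9, the atoms of the chain that closes, and the bonds that change at them are C9-O7, N3-N4, N4-C6, C9-N3 and C6-O7. At the transition state the labelled atoms bear 0.12 e less charge, signs aside, than at the reactant end of the path. Of every 100 steps computed alike whose labelled atoms bear over 0.10 e less charge, signs aside, at the transition state, acetonitrile in the conductor-like model lowers the barrier in 31, leaves it about the same in 35 and raises it in 34: this step is one of the 34 with the higher barrier; in SMD acetonitrile raises this step's barrier.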